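In `O=[c:8]1[o:1][n:6][c:2](-[c:3]2ccc(C3OCCO3)nc2)[o:4]1>>O=[C:8]=[O:1].c1c[c:3]([N:6]=[C:2]=[O:4])cnc1C1OCCO1`, C3-N6 forms while C3-C2, N6-O1 and C8-O4 break. The reactant contains three rings. The dioxazolone ring has five atoms, C8, O1, N6, C2 and O4, joined in that order, with O4 bonded back to C8. C8 carries a carbonyl oxygen outside the ring and has O1 and O4 as its two other neighbours. N6 stands between O1 and C2 and is double-bonded to C2. The third bond of C2, outside the dioxazolone ring, goes to C3, a carbon of a pyridine ring that bears no hydrogen. The two ring neighbours of C3 are both carbons with one hydrogen, and one of them is bonded to the pyridine nitrogen. The ring carbon para to C3 is also bonded to the pyridine nitrogen and carries a dioxolane ring, a saturated ring of five atoms, attached through the carbon between its two oxygens. One product is carbon dioxide, in which C8 holds O1 and the carbonyl oxygen by double bonds. The other is an isocyanate, in which N6 bears the pyridine ring through C3 and C2 has a new double bond to O4.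

Of this reaction's class 50 reactions are computed by us and summarised on a card (the numbers of one class's reactions, counted together); each is, as drawn, a loss of carbon dioxide from a dioxazolone to an isocyanate (the Lossen type); without exception they start from a 1,4,2-dioxazol-5-one whose position 3 bears a pyridin-3-yl ring with a group at its own position 6. The level is ωB97M-V/def2-TZVP//B3LYP-D3(BJ)/def2-SVP in the gas phase, the energies are electronic, and a barrier counts from the minimum at the reactant end of the path. The barriers on the card centre on a median of 44.5 kcal/mol and, for eight of ten, stay between 44.1 kcal/mol and 45.0 kcal/mol. Estimating each member by the median of all the others gives a mean absolute error of 0.3 kcal/mol, and 100% of the members come out within two kcal/mol. Estimated from the other members alone, this reaction's barrier is 44.5 kcal/mol. This reaction's calculated barrier is 44.4 kcal/mol. The range of eight in ten of the card's barriers has this one inside it. The estimate came out 0.1 kcal/mol too high, a miss smaller than the card's mean error of 0.3 kcal/mol. At the saddle point, C3-N6 measures 2.13 Å to 2.16 Å in eight of ten of the card's reactions, 2.15 Å by the card's estimate and 2.15 Å in the calculation; C3-C2 measures 1.52 Å to 1.53 Å in eight of ten of the card's reactions, 1.52 Å by the card's estimate and 1.53 Å in the calculation; N6-O1 measures 1.91 Å to 1.95 Å in eight of ten of the card's reactions, 1.93 Å by the card's estimate and 1.92 Å in the calculation; C8-O4 measures 2.06 Å to 2.20 Å in eight of ten of the card's reactions, 2.13 Å by the card's estimate and 2.15 Å in the calculation.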